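`C[N+:9]([C-:2](c1ccccc1F)[CH:4]=[CH2:7])=[CH2:1]>>C[N:9]1[C:2](c2ccccc2F)=[CH:4][CH2:7][CH2:1]1`

`C[N+:9]([C-:2](c1c(F)c(F)c(F)c(F)c1F)[CH:4]=[CH2:7])=[CH2:1]>>C[N:9]1[C:2](c2c(F)c(F)c(F)c(F)c2F)=[CH:4][CH2:7][CH2:1]1`

The two reactions drawn here belong to one class: read from left to right, each is a 1,5-electrocyclisation of a C-vinyl azomethine ylide.

One group separates the two structures: the aryl ring on C2 is 2-fluorophenyl in the 2-fluorophenyl member and pentafluorophenyl in the pentafluorophenyl member. Each reactant is an open chain of five atoms: C1, N9, C2, C4 and C7. N9 carries a methyl group and a formal positive charge and is double-bonded to the methylene end C1. C2 carries the formal negative charge and the aryl ring, and a vinyl group, C4 and C7, continues the chain to a second methylene end at C7. In both reactions C1-C7 forms, joining the two ends of the chain, and no bond breaks as drawn. N9-C1 drops to a single bond, C4-C7 drops to a single bond, and C2-C4 rises to a double bond. The aryl ring stands on the middle atom of the chain: C2 is neither end of the new bond, lying one atom from C1 through N9 and one atom from C7 through C4, and its bond to C4 is one whose drawn order changes. The 2-fluorophenyl ring carries one fluorine atom, on a ring carbon beside the point of attachment; the pentafluorophenyl ring carries fluorine on all five remaining ring carbons. The products are neutral. Each contains a five-membered ring with one nitrogen atom and one carbon-carbon double bond.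

Gaps of 1.0 kcal/mol or less are left uncalled; the geometries come from the gas phase for both media; the two barriers have the same kind of zero: the reactant at its lowest located minimum; the numbers compared are electronic energies at B3LYP-D3(BJ)/def2-SVP. In the gas phase, the 2-fluorophenyl member has a barrier of 12.0 kcal/mol and the pentafluorophenyl member one of 12.3 kcal/mol; with 0.3 kcal/mol between the two, the barriers are too close to call. The 2-fluorophenyl member comes to a barrier of 11.8 kcal/mol in a conductor-like polarizable continuum model of acetonitrile, the pentafluorophenyl member to one of 13.0 kcal/mol: the 2-fluorophenyl member has the lower barrier, by 1.2 kcal/mol. The barriers move by -0.2 kcal/mol for the 2-fluorophenyl member and by +0.7 kcal/mol for the pentafluorophenyl member between the gas phase and the conductor-like model of acetonitrile; taken as the pentafluorophenyl member's barrier less the 2-fluorophenyl member's, the gap is +0.3 kcal/mol in the gas phase and +1.2 kcal/mol in the conductor-like model of acetonitrile, a move of 0.9 kcal/mol. For the 154 pairs counted in this class, which 112 reactions make up, 0.3 kcal/mol is the median size of a barrier's move and 0.3 kcal/mol that of a gap's; eight of ten gaps move by 0.8 kcal/mol or less; taken over the 79 pairs whose gap is called in the gas phase: the same order in the conductor-like model of acetonitrile in 61, the other order in none, too close to call in 18; this pair is among those counted. For a further pair of this class, the estimate of the gap in the conductor-like model of acetonitrile is the gap in the gas phase, to within 0.8 kcal/mol in eight cases of ten; a single barrier moves no further here than a gap: 0.3 kcal/mol in the median against 0.3 kcal/mol; these numbers are on the change of medium alone, not on how true the continuum model is. For this pair the gap's move is 0.9 kcal/mol: beyond the 0.8 kcal/mol that covers eight cases of ten; and an order that cannot be called in the gas phase is called in the conductor-like model of acetonitrile: the lower barrier is the 2-fluorophenyl member's.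

How often such an estimate holds was counted on some computed cases of the class; for further cases it may hold less often.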